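Which bonds have to be made and which broken, and between which labelled atoms, stands in the reaction as drawn: `COC(=O)[c:9]1[n:4][n:3][cH:5][n:6][n:1]1.COB(OC)[C:7]#[CH:2]>>COB(OC)[C:7]1=[CH:2][C@@:9]2(C(=O)OC)[N:4]=[N:3][C@@H:5]1[N:6]=[N:1]2`. As drawn, from left to right, this step is a Diels-Alder reaction of an azine with an alkyne. The left side holds two molecules. One is a tetrazine, a six-membered ring of four nitrogens and two carbons, with a methyl ester on one ring carbon and a hydrogen on the other. The second is a terminal alkyne with a dimethoxyboryl group at one end and a hydrogen at the other. By label, the ring runs C9, N4, N3, C5, N6, N1 and back to C9; C9 carries the ester and C5 the hydrogen. In the alkyne, C7 carries the boron and C2 the hydrogen. C9-C2 and C5-C7 are the new bonds, both carbon-carbon single bonds. The ester-bearing carbon joins the hydrogen-bearing alkyne carbon, and the hydrogen-bearing ring carbon joins the boron-bearing one. No pair of atoms bonded on the left stands apart on the right, so no bond is gone outright. C9-N1, C9-N4, N3-C5 and N6-C5 drop to single bonds, while N1-N6 and N4-N3 rise to double bonds. C2-C7, a triple bond on the left, is a double bond on the right. The right side is one bicyclic molecule, with C9 and C5 as bridgeheads linked by three two-atom bridges, C2-C7, N4-N3 and N1-N6, each a double bond. Both bridgeheads are drawn as defined stereocentres. The energies are electronic, in the gas phase; both levels are run on one set of geometries, from B3LYP-D3(BJ)/def2-SVP; a reaction energy is the difference between the separate, relaxed molecules of the two sides. This step's reaction energy is -33.9 kcal/mol at B3LYP/def2-SVP and -42.9 kcal/mol at B3LYP-D3(BJ)/def2-SVP; that is a shift of -9.0 kcal/mol. Over 182 counted steps of this class, the shift has its median at -8.8 kcal/mol; -11.0 kcal/mol to -6.9 kcal/mol holds eight of ten; this step, one of those counted, lies inside that span. As to a further step of the class, the estimate of the reaction energy at B3LYP-D3(BJ)/def2-SVP is the value at B3LYP/def2-SVP less 8.8 kcal/mol, usually to within 2.2 kcal/mol, as far as that span reaches from the median; it is the shift's spread that the margin measures: how near either level comes to the true value is another matter. Worked on this step, -33.9 kcal/mol less 8.8 kcal/mol makes -42.7 kcal/mol, against -42.9 kcal/mol at B3LYP-D3(BJ)/def2-SVP, a gap of 0.2 kcal/mol, inside the margin; if the 8.8 kcal/mol is left out, the gap comes to 9.0 kcal/mol.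

How often such an estimate holds was counted on some computed cases of the class; for further cases it may hold less often.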